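`CC(C)(C)[C:9]1=[C:3](c2ccco2)[C:10](=[O:8])[C:2](=[O:1])[O:7]1>>CC(C)(C)[C:9]([C:3](c1ccco1)=[C:10]=[O:8])=[O:7].[C-:2]#[O+:1]`

`CC(C)(C)[C:9]1=[C:3](C(=O)C(F)(F)F)[C:10](=[O:8])[C:2](=[O:1])[O:7]1>>CC(C)(C)[C:9]([C:3](C(=O)C(F)(F)F)=[C:10]=[O:8])=[O:7].[C-:2]#[O+:1]`

Taken from left to right as drawn, the one reaction is a loss of carbon monoxide from a furan-2,3-dione to an alpha-oxoketene and so is the other.

The 2-furyl member and the trifluoroacetyl member both start from the same five-membered ring, made up of O7, C2, C10, C3 and C9, with a tert-butyl group on C9. On the left-hand side of each reaction, C2 and C10 are neighbouring ring carbonyl carbons that carry O1 and O8, O7 is the ring oxygen between C2 and C9, and C3-C9 is the double bond of the ring. On the right-hand side stand two separate molecules: an open-chain ketene and carbon monoxide, the latter made up of C2 and O1. The ring is gone.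

Two bonds break, the same two in both reactions: O7-C2 and C2-C10. No new bond joins atoms that were apart on the left-hand side. The change on the right-hand side lies in the bond multiplicity. O7-C9 rises to a double bond, which makes C9 a ketone carbon. C10-C3 rises to a double bond, which gives the ketene unit of C3, C10 and O8. C2-O1 rises to a triple bond. C3-C9 drops to a single bond.

The one group that differs stands on C3 on both sides. In the 2-furyl member it is a furan ring, joined through the carbon next to the furan oxygen. In the trifluoroacetyl member it is a carbonyl carbon bearing a trifluoromethyl group. That puts the group on an atom whose own bonds change, C10-C3 and C3-C9, and next to C10, one end of a broken bond.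

A reaction energy is, for both members, the difference between the separate, relaxed molecules of the two sides, left-hand side subtracted from right-hand side; a difference of 1.0 kcal/mol or less is too close to call; above that, the lower reaction energy is the more negative or less positive one; only the level changes; the reaction energies stay electronic and in the gas phase; the structures of reactants and products were optimised once, at B3LYP-D3(BJ)/def2-SVP, and both levels use them.

The reaction energies at M06-2X/def2-TZVP are 15.5 kcal/mol (the 2-furyl member) and 11.3 kcal/mol (the trifluoroacetyl member); the difference comes to 4.2 kcal/mol, and the lower value belongs to the trifluoroacetyl member.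

For the reaction energy at ωB97M-V/def2-TZVP the calculation returns 16.0 kcal/mol for the 2-furyl member and 11.1 kcal/mol for the trifluoroacetyl member: the trifluoroacetyl member is lower in reaction energy by 4.9 kcal/mol.

The trifluoroacetyl member's reaction energy less the 2-furyl member's equals the energy of an exchange on paper, in which the trifluoroacetyl member's reaction runs forwards and the 2-furyl member's backwards.

As the level changes, the 2-furyl member's reaction energy shifts by +0.5 kcal/mol, the trifluoroacetyl member's by -0.2 kcal/mol; the difference was -4.2 kcal/mol and becomes -4.9 kcal/mol: a change of 0.7 kcal/mol.

For 345 pairs from 238 reactions of the class, a reaction energy shifts by 0.6 kcal/mol in the median, a difference by 0.2 kcal/mol (sizes only); eight in ten differences change by 0.7 kcal/mol at most; 197 pairs can be ranked at M06-2X/def2-TZVP, and at ωB97M-V/def2-TZVP the ranking is unchanged in 184, reversed in none and lost, as too close, in 13; that count includes this pair.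

For a pair of the class that was not counted, estimate the difference at ωB97M-V/def2-TZVP by the one at M06-2X/def2-TZVP; eight times out of ten the two lie within 0.7 kcal/mol; the ranking is kept in 184 of 197 ranked pairs; for a single reaction energy the median shift is 0.6 kcal/mol, two times the difference's 0.2 kcal/mol or more; agreement between the two settings is counted; the accuracy of either level is a separate matter.

For this pair the rule is off by 0.7 kcal/mol, a miss within the 0.7 kcal/mol that covers eight pairs in ten; the ranking is the same both times: the trifluoroacetyl member lies lower at M06-2X/def2-TZVP and at ωB97M-V/def2-TZVP.

How often such an estimate holds was counted on some computed cases of the class; for further cases it may hold less often.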